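What could a forecaster see here, and what not? It had the structures and the bonds that change, and it had no number of the calculation. The reaction as drawn is `[c:1]1([Cl:5])nc(SCCC)nc2c1N[C@@H](C(N1CCN(CC1)C)=O)N2CCNC(OC(C)(C)C)=O.c1[n-:7]ncc1>>C1CN(C)CCN1C(=O)[C@@H]1Nc2[c:1](-[n:7]3nccc3)nc(SCCC)nc2N1CCNC(OC(C)(C)C)=O.[Cl-:5]`. The change drawn is an attack by an anion at an aromatic carbon that carries a halogen. In the drawing, C1 of the substrate bears Cl5, and N7 of the pyrazolide carries the negative charge. C1-N7 forms and C1-Cl5 breaks.

How costly should the attack on C1 be? The forecaster reasoned that the adjacent ring nitrogen and the para-related ring nitrogen could take up negative charge. It reasoned that the ring as a whole was far from electron poor. The forecaster thought that the two amino nitrogens of the fused five-membered ring would raise the cost of placing charge there. The propylthio group was thought to add further donation. The pyrazolide was thought to be a stabilised anion and only a moderate nucleophile. The forecaster reasoned that the anion would bind to the ring amine hydrogen and the carbamate hydrogen, and that some of this binding would have to be given up to reach C1. The forecaster concluded that these costs would push the barrier up. The forecaster pictured a transition state with the attacking nitrogen well bonded and the carbon-chlorine bond only moderately stretched.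

What has to be fixed before any energy can be read? Two things: where the numbers come from, and what they count. The coordinates and energies were obtained with the neural network potential OrbMol v2. Counting starts at the two partners' complex, with gas-phase electronic energy, save where noted.

How high, then, is the climb? The calculation assigns the step a 10.5 kcal/mol barrier. The blind guess of 21.0 kcal/mol for the barrier lies 10.5 kcal/mol over the calculated value. And what is the energy balance of the whole step? Here the answer is a reaction energy that comes to -37.5 kcal/mol from the first minimum to the last, with the products still together as one complex. The path started from one starting conformer.

The geometry is the next thing to test, and each changing bond needs its own numbers. GFN2-xTB yielded charges and Wiberg bond orders. Take the bond to the nucleophile. The optimised structure on the product side has a C1-N7 separation of 1.41 Å at the product end. The saddle point shows a C1-N7 bond order of 0.37 at the saddle point and C1-N7 measuring 1.98 Å in the transition structure. The forecast of 1.82 Å for C1-N7 is 0.16 Å shorter than the calculated value.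

What of the bond to the leaving group? The reactant side has C1-Cl5 at 1.74 Å in the path's first minimum. The saddle point carries a C1-Cl5 bond order of 0.89 at the saddle point and C1-Cl5 measuring 1.78 Å at the saddle. The forecast of 2.12 Å for C1-Cl5 is 0.34 Å longer than the calculated value. The potential was built to copy ωB97M-V with def2-TZVPD. A shift fitted to DFT on related steps lowered the energy of the saddle point by three tenths of a kcal/mol.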